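`C[N+:6](=[CH2:2])[N-:1]C(=O)C(F)(F)F.CC(=O)N[CH:5]=[CH2:9]>>CC(=O)N[C@@H:5]1[CH2:2][N:6](C)[N:1](C(=O)C(F)(F)F)[CH2:9]1`

`C[N+:6](=[CH2:2])[N-:1]C(=O)C(F)(F)F.COC(=O)[CH:5]=[CH2:9]>>COC(=O)[C@H:5]1[CH2:2][N:6](C)[N:1](C(=O)C(F)(F)F)[CH2:9]1`

One class holds both reactions shown: taken from left to right as drawn, either one is a 1,3-dipolar cycloaddition of an azomethine imine to an alkene.

Both the acetamido member and the methoxycarbonyl member have the same azomethine imine on the left-hand side: N6 carries a methyl group and a formal positive charge, is double-bonded to the methylene carbon C2, and is singly bonded to N1, which carries a formal negative charge and a trifluoroacetyl group. The other molecule on the left-hand side of each reaction is a monosubstituted alkene, with the double bond C5-C9 between the substituted carbon C5 and the methylene carbon C9. The right-hand side of each reaction is one neutral molecule holding a saturated five-membered ring of the atoms C5, C2, N6, N1 and C9. Two bonds form, C2-C5 and N1-C9. No bond is gone outright: C2-N6 drops to a single bond, and C5-C9 drops to a single bond. The formal charges on N6 and N1 are absent on the right-hand side. One group is changed from one member to the other, the group on C5. In the acetamido member it is an acetamido group, joined to C5 through its nitrogen; in the methoxycarbonyl member it is a methoxycarbonyl group, joined to C5 through its carbonyl carbon. On both sides of each reaction this group sits directly on C5, an atom whose bonds change: on the left-hand side C5 is an alkene carbon, on the right-hand side a ring carbon bonded to C2 and C9.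

Right-hand side less left-hand side, taken between the separate, relaxed molecules of the two sides: that is either member's reaction energy; lower means more negative or less positive, and a lower member is named only where the two differ by more than 1.0 kcal/mol; in the solvent model no structure is relaxed again: reactants and products stand as optimised in the gas phase; the four reaction energies are electronic energies, computed at B3LYP-D3(BJ)/def2-SVP.

Taken in the gas phase, the reaction energy is -40.5 kcal/mol in the acetamido member's case and -45.2 kcal/mol in the methoxycarbonyl member's; the two differ by 4.7 kcal/mol, with the methoxycarbonyl member the lower.

In a conductor-like polarizable continuum model of toluene the reaction energy of the acetamido member is -38.0 kcal/mol and that of the methoxycarbonyl member -42.6 kcal/mol: the methoxycarbonyl member is lower in reaction energy by 4.6 kcal/mol.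

Run the methoxycarbonyl member's reaction forwards and the acetamido member's backwards, on paper: the energy of that exchange is the methoxycarbonyl member's reaction energy less the acetamido member's.

The shifts from the gas phase to the conductor-like model of toluene are +2.5 kcal/mol (the acetamido member) and +2.6 kcal/mol (the methoxycarbonyl member); with its sign, the difference is -4.7 kcal/mol before and -4.6 kcal/mol after the change, 0.1 kcal/mol apart.

The count for this class covers 288 pairs built from 303 reactions: by size, reaction energies shift by 2.9 kcal/mol in the median and differences change by 0.4 kcal/mol; eight in ten differences change by no more than 0.8 kcal/mol; 200 pairs can be ranked in the gas phase, and in the conductor-like model of toluene the ranking is unchanged in 184, reversed in none and lost, as too close, in 16; the pairs counted for the class include this pair.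

If a further pair from the class is to be judged, take the difference as it stands in the gas phase and use that value in the conductor-like model of toluene: eight pairs out of ten stay within 0.8 kcal/mol; of the 200 ranked pairs the ranking survives in 184; for a single reaction energy the median shift is 2.9 kcal/mol: at least twice a difference's 0.4 kcal/mol; the counts compare one setting with the other and give no verdict on the continuum model.

Carried over unchanged, this pair's difference would be off by 0.1 kcal/mol, within the 0.8 kcal/mol allowed; the ranking is the same both times: the methoxycarbonyl member lies lower in the gas phase and in the conductor-like model of toluene.

How often such an estimate holds was counted on some computed cases of the class; for further cases it may hold less often.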